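`COC(=O)[N:6]=[N+:8]=[N-:4].Clc1ccc([C:7]#[CH:5])cc1`

How high is the barrier for this azide and this alkyne to combine, and how does that figure depend on the kind of energy quoted?

The ester group sits on N6 of the azide `COC(=O)[N:6]=[N+:8]=[N-:4]`, whose chain runs through N8 to the free end, N4. The chlorophenyl ring sits on C7 of the alkyne `Clc1ccc([C:7]#[CH:5])cc1`, and the terminal carbon C5 carries hydrogen. The whole reaction is `COC(=O)[N:6]=[N+:8]=[N-:4].Clc1ccc([C:7]#[CH:5])cc1>>COC(=O)[n:6]1[n:8][n:4][c:7](-c2ccc(Cl)cc2)[cH:5]1`. Two bonds form: N6-C5 and N4-C7. The drawn product holds a five-membered ring of three nitrogen atoms and two carbon atoms.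

The step drawn here, read from left to right, is a 1,3-dipolar cycloaddition of an azide to an alkyne.

From the structures alone, one would expect a cost for bending the azide and for distorting the alkyne toward the ring. The forecaster reasoned that the ester group would help a little and that the aryl ring could stabilise charge building at C7. It expected the barrier to sit below that of a plain alkyl azide with a simple alkyne. The forecaster reasoned that trading two pi bonds for two new sigma bonds would release energy. It expected a further gain from the new ring and from conjugation of the aryl group with it.

Now the energies, beginning with the convention: what follows is electronic energy at ωB97M-V/def2-TZVP on geometries from B3LYP-D3(BJ)/def2-SVP in the gas phase, with each barrier counted from the separated molecules, wherever nothing else is named.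

The calculation gives a barrier that comes to 22.4 kcal/mol above the separated molecules, in electronic energy at ωB97M-V/def2-TZVP//B3LYP-D3(BJ)/def2-SVP in the gas phase. On the height of this barrier, the blind forecast of 24.0 kcal/mol for the barrier in electronic energy above the separated molecules at ωB97M-V/def2-TZVP//B3LYP-D3(BJ)/def2-SVP in the gas phase lies 1.6 kcal/mol over the calculated value and counts as a hit.

The answer then goes through the kinds of energy in turn. With zero-point energy, the step shows a barrier that comes to 22.8 kcal/mol above the separated molecules, in electronic energy with zero-point energy at ωB97M-V/def2-TZVP//B3LYP-D3(BJ)/def2-SVP in the gas phase. Enthalpy gives a barrier that comes to 22.7 kcal/mol above the separated molecules, in enthalpy at ωB97M-V/def2-TZVP//B3LYP-D3(BJ)/def2-SVP in the gas phase. The harmonic treatment of free energy yields a barrier that comes to 33.3 kcal/mol above the separated molecules, in free energy (harmonic, 1 atm) at ωB97M-V/def2-TZVP//B3LYP-D3(BJ)/def2-SVP in the gas phase. Treating the low modes after Grimme yields a barrier that comes to 35.4 kcal/mol above the separated molecules, in free energy (low modes after Grimme, 1 atm) at ωB97M-V/def2-TZVP//B3LYP-D3(BJ)/def2-SVP in the gas phase.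

The standard state names the concentration at which every species is taken to stand when a free energy is quoted: a fixed pressure for a gas, or a fixed molarity for a dissolved species.

On the molar footing, the harmonic treatment shows a barrier that comes to 31.4 kcal/mol above the separated molecules, in free energy (harmonic, 1 M) at ωB97M-V/def2-TZVP//B3LYP-D3(BJ)/def2-SVP in the gas phase. The Grimme treatment on that footing shows a barrier that comes to 33.5 kcal/mol above the separated molecules, in free energy (low modes after Grimme, 1 M) at ωB97M-V/def2-TZVP//B3LYP-D3(BJ)/def2-SVP in the gas phase.

What remains is where the step leads. The path has a reaction energy of -64.2 kcal/mol between the minima at the two ends of the path, in electronic energy at ωB97M-V/def2-TZVP//B3LYP-D3(BJ)/def2-SVP in the gas phase. It also has a reaction energy of -62.4 kcal/mol between the minima at the two ends of the path, in electronic energy at B3LYP-D3(BJ)/def2-SVP in the gas phase. The step has a reaction energy of -67.8 kcal/mol between the separate, relaxed molecules of the two sides, in electronic energy at ωB97M-V/def2-TZVP//B3LYP-D3(BJ)/def2-SVP in the gas phase. The blind forecast of -62.0 kcal/mol for the reaction energy in electronic energy between the separate, relaxed molecules of the two sides at ωB97M-V/def2-TZVP//B3LYP-D3(BJ)/def2-SVP in the gas phase lies 5.8 kcal/mol over the calculated value.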